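`COC(=O)C[C@@:4]1([Cl:7])[N:2]=[N:8]1`

The reactant holds a three-membered ring of one carbon and two nitrogens, and those two nitrogens are joined by a double bond. C4 is the ring carbon. It bears Cl7 and a methylene group, and that methylene group leads on to a methyl ester. N2 and N8 carry no substituents. The drawing sets out the change: `COC(=O)C[C@@:4]1([Cl:7])[N:2]=[N:8]1>>COC(=O)C[C:4][Cl:7].[N:2]#[N:8]`. As drawn, from left to right, this step is a loss of dinitrogen from a diazirine to a carbene. C4-N2 and C4-N8 both break in this step, and C4 keeps two neighbours, Cl7 and the methylene carbon. N2-N8, drawn double in the ring, is drawn triple in the departing dinitrogen.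

How high is the saddle point between these two ends? Does that height stay put from one kind of energy to the next? From which minimum is it counted?

For what comes, the level is ωB97M-V/def2-TZVP//B3LYP-D3(BJ)/def2-SVP in the gas phase and the energies are given in electronic energy, unless something else is named; a barrier is counted from the reactant at its lowest located minimum. The calculation finds a 35.7 kcal/mol barrier in electronic energy above the reactant at its lowest located minimum at ωB97M-V/def2-TZVP//B3LYP-D3(BJ)/def2-SVP in the gas phase. The vibrational ground level enters next, which brings a 33.4 kcal/mol barrier in electronic energy with zero-point energy above the reactant at its lowest located minimum at ωB97M-V/def2-TZVP//B3LYP-D3(BJ)/def2-SVP in the gas phase. Enthalpy is the following kind, with a 33.7 kcal/mol barrier in enthalpy above the reactant at its lowest located minimum at ωB97M-V/def2-TZVP//B3LYP-D3(BJ)/def2-SVP in the gas phase.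

The free energy of activation is the free-energy difference between the saddle point and the reactant, the quantity that enters a rate expression. The harmonic treatment provides a 33.2 kcal/mol barrier in free energy (harmonic, 1 atm) above the reactant at its lowest located minimum at ωB97M-V/def2-TZVP//B3LYP-D3(BJ)/def2-SVP in the gas phase. Treating the low modes separately brings a 33.1 kcal/mol barrier in free energy (low modes after Grimme, 1 atm) above the reactant at its lowest located minimum at ωB97M-V/def2-TZVP//B3LYP-D3(BJ)/def2-SVP in the gas phase. As a shift, going from electronic energy to free energy (low modes after Grimme, 1 atm) at B3LYP-D3(BJ)/def2-SVP in the gas phase lowers the barrier, counted from the reactant at its lowest located minimum, by 2.6 kcal/mol. The other standard state brings a 33.2 kcal/mol barrier in free energy (harmonic, 1 M) above the reactant at its lowest located minimum at ωB97M-V/def2-TZVP//B3LYP-D3(BJ)/def2-SVP in the gas phase and a 33.1 kcal/mol barrier in free energy (low modes after Grimme, 1 M) above the reactant at its lowest located minimum at ωB97M-V/def2-TZVP//B3LYP-D3(BJ)/def2-SVP in the gas phase.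

This step begins from one molecule, so there are no partners to separate and no complex to count from. The minimum at the reactant end of the path is still a starting point of its own, and the calculation assigns it a 35.7 kcal/mol barrier in electronic energy above the minimum at the reactant end of the path at ωB97M-V/def2-TZVP//B3LYP-D3(BJ)/def2-SVP in the gas phase.

What remains is where the step leads. The path shows a reaction energy in electronic energy between the minima at the two ends of the path at B3LYP-D3(BJ)/def2-SVP in the gas phase that comes to 12.0 kcal/mol. It also has a reaction energy in electronic energy between the minima at the two ends of the path at ωB97M-V/def2-TZVP//B3LYP-D3(BJ)/def2-SVP in the gas phase that comes to 7.2 kcal/mol.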